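What happens in this step, atom by atom, and what barrier goes with it?

Take the reaction as drawn: `CC(C)(C)/[C:3]([CH3:4])=[CH:7]/[CH:8]=[O:6]>>CC(C)(C)[C:3](=[CH2:4])/[CH:7]=[CH:8]\[OH:6]`. As drawn, from left to right, this step is a [1,5] sigmatropic shift of hydrogen from a methyl group, cis to the carbonyl group, to the oxygen of an enone or enal, giving a dienol.

On the left, C3 carries a tert-butyl group and the methyl carbon C4, and a double bond joins it to C7. C7 bears one hydrogen and links to C8, the aldehyde carbon, which is double-bonded to O6. H4 is one of the three hydrogens on C4, and O6 carries no hydrogen. H4 passes from C4 to O6: the H4-C4 bond breaks and the H4-O6 bond forms. C4-C3 rises to a double bond, C3-C7 drops to a single bond, C7-C8 rises to a double bond, and C8-O6 drops to a single bond. On the right stands a dienol, with a methylene end at C4 and a hydroxyl group on C8.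

Every structure stays as optimised in the gas phase; a solvent model changes the energy alone; the level is B3LYP-D3(BJ)/def2-SVP throughout, and the kind of energy is electronic; barriers are heights above the reactant at its lowest located minimum. This step's barrier stands at 27.3 kcal/mol in the gas phase and at 28.3 kcal/mol in a conductor-like polarizable continuum model of acetonitrile, a shift of +1.0 kcal/mol with the change of medium. Across the 169 steps counted in this class, a median shift of +1.1 kcal/mol is found, and a span of +0.7 kcal/mol to +1.5 kcal/mol for eight of ten; this step is one of the counted; it lies within that span. For a further step that belongs to this class, its barrier in the gas phase plus 1.1 kcal/mol stands for the one in the conductor-like model of acetonitrile, the margin being 0.4 kcal/mol, the span's greatest distance from the median; the margin is as wide as the shift scatters in the class and says nothing of a model's accuracy. For the step at hand, 27.3 kcal/mol plus 1.1 kcal/mol gives 28.4 kcal/mol, while the conductor-like model of acetonitrile gives 28.3 kcal/mol, so that 0.1 kcal/mol lies between the two, inside the margin; without the 1.1 kcal/mol of the rule the gap is 1.0 kcal/mol.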